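Start with the drawing, where the groups on and next to the reacting atoms can be read straight off: `C[O:3][C@H:7](O)[CH2:6][O:1]N>>C[O:3][CH2:6][C@H:7](O)[O:1]N`. Two carbon-oxygen bonds form and two carbon-oxygen bonds break: this step and the other members of its class, steps that start from one molecule, taken from two public data sets and computed anew, share this pattern of bonds. For the class it counts which bonds change and which of them share an atom, nothing else in the molecule; no member has more than 9 non-hydrogen atoms.

The reactant is an open chain in which C7 and C6 are bonded neighbours, each carrying one of the two oxygens that take part. C7 is a stereocentre and bears three things besides C6: a hydrogen, a hydroxyl group and O3, the oxygen of a methoxy group. C6 is a methylene carbon, and it holds O1, which in turn carries an amino group, giving an aminooxy group at the end of the chain. The four reacting atoms are C6, C7, O1 and O3, and the hydroxyl group on C7 is the one further oxygen directly attached to any of the two carbons. C7-O3 breaks, C6-O1 breaks, C7-O1 forms and C6-O3 forms: the two oxygens trade carbons across the bond between C6 and C7. At the saddle point these reacting atoms form a ring of four atoms. In the product the methoxy group stands on C6 through O3, and C7 bears O1 with its amino group beside the hydroxyl group and the hydrogen.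

Gas phase, electronic energies, barriers from the minimum at the reactant end of the path; the geometries come from B3LYP-D3(BJ)/def2-SVP. From B3LYP/def2-SVP to B3LYP-D3(BJ)/def2-SVP this step's barrier goes from 78.0 kcal/mol to 77.9 kcal/mol: by -0.1 kcal/mol. For that change the class's median is -0.3 kcal/mol over 127 steps computed alike; eight of ten lie between -0.6 kcal/mol and 0.0 kcal/mol; this step lies inside that span. A small median move, -0.3 kcal/mol: the allowance is what to mind; for a next step computed alike expect the barrier at B3LYP-D3(BJ)/def2-SVP within 0.3 kcal/mol of its barrier at B3LYP/def2-SVP plus the class's median: the sum lay that near in eight of ten or more of the steps counted. Left as it stands, this step's 78.0 kcal/mol at B3LYP/def2-SVP lies 0.1 kcal/mol from its barrier at B3LYP-D3(BJ)/def2-SVP; the class's median added gives a sum of 77.7 kcal/mol, 0.2 kcal/mol away: within the allowance; on this step the median added makes the miss larger, not smaller. This step is one of the 127 steps counted.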